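We begin with what the forecaster could see: the two structures, the bonds that change, the level and the medium. It saw no number of the calculation: no energy, no length, no bond order. Let us put the step on the board as drawn: `CC(=O)/[CH:3]=[N+:9](\C)[CH2-:1].C=CC[CH:4]=[CH2:5]>>C=CC[C@@H:4]1[C@H:3](C(C)=O)[N:9](C)[CH2:1][CH2:5]1`.

As drawn, from left to right, this step is a 1,3-dipolar cycloaddition of an azomethine ylide to an alkene.

Partner A is `[CH2-:1]/[N+:9](C)=[CH:3]/C(C)=O`, which bears C1, C3 and N9, and partner B is `C=CC[CH:4]=[CH2:5]`, which bears C4 and C5. Look at partner A first. N9 carries the formal plus charge and a methyl group, C1 is a methylene end with the formal minus charge, and C3 bears an acetyl group. Partner B is a chain of five carbons with a double bond at each end. The one that reacts lies between C4 and C5, where C5 is the bare terminus and C4 holds the allyl chain. Two bonds form, C3-C4 and C1-C5, and C4-C5 and C3-N9 each drop to a single bond. The product as drawn holds a five-membered ring with one nitrogen, and the acetyl group and the allyl chain both stay on that ring.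

What would somebody make of this drawing alone? The forecaster reasoned that the largest orbital coefficient of the ylide should sit on the unsubstituted C1. It argued that C5 should be the more accessible carbon of the alkene. The acetyl group on C3 was thought to spread charge and make that end less nucleophilic. The forecaster expected the allyl chain on C4 to hold that carbon back too. The forecaster expected C1-C5 to be the shorter of the two forming bonds at the transition state, and it expected C3-C4 to stay clearly longer. The forecaster reasoned that an unactivated alkene should make the climb harder, and it expected the entropic penalty of bringing the partners together to add to the barrier. The forecaster judged that the transition state would be central.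

Now we turn to the calculation. The path has a single stage. Take the new bond at the acetyl end: the optimised saddle point has a C3-C4 distance of 2.52 Å at the transition state. The forecast of 2.55 Å for C3-C4 came out 0.03 Å too long, which counts as a hit. At the methylene end the same structure has a C1-C5 distance of 2.22 Å. The forecast of 2.15 Å for C1-C5 came out 0.07 Å too short, which counts as a hit. As a yardstick we write the finished ring beside them, with a C3-C4 distance of 1.58 Å at the product end of the path and a C1-C5 distance of 1.55 Å.

Next we want a scale for the bonds themselves, and the bond orders are of Wiberg's kind, in the IAO basis, at B3LYP-D3(BJ)/def2-SVP. The saddle point carries a C3-C4 bond order of 0.24 at the transition state and a C1-C5 bond order of 0.37. Inside the partners we find a C4-C5 bond order of 1.58 and a C1-N9 bond order of 1.35. How much of the change is done at that point? C3-C4 stands at 24% of its change in bond order, and C1-C5 stands at 37% of its change in bond order. On average the two forming bonds stand at 31% of their change in bond order, and we note a synchronicity of 0.80 at the transition state. The blind forecast that the transition state would be central does not hold: the saddle point is early.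

Now to the energies, and to the convention for them: unless the sentence names something else, read every energy as free energy (harmonic, 1 M) at ωB97M-V/def2-TZVP on geometries from B3LYP-D3(BJ)/def2-SVP in the gas phase and every barrier as measured from the complex of the two partners. We take the frontier orbitals of the two partners to begin with. The gap from the HOMO of partner B to the LUMO of partner A at B3LYP-D3(BJ)/def2-SVP, 5.6 eV, is larger than the gap from the HOMO of partner A to the LUMO of partner B at B3LYP-D3(BJ)/def2-SVP, 5.2 eV. Then comes the price of bending each partner into its saddle-point shape. The electronic distortion energy of partner A at B3LYP-D3(BJ)/def2-SVP in the gas phase, 10.9 kcal/mol, is larger than that of partner B, 7.6 kcal/mol. Opposite that price stands an electronic interaction energy of -17.6 kcal/mol between the two distorted partners at the transition state at B3LYP-D3(BJ)/def2-SVP in the gas phase. For the step from end to end, the calculation has a reaction energy of -39.7 kcal/mol between the minima at the two ends of the path, in free energy (harmonic, 1 M) at ωB97M-V/def2-TZVP//B3LYP-D3(BJ)/def2-SVP in the gas phase.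

How high is the climb to the saddle point? Level after level on the same structures (the saddle point and the minima on both sides, from B3LYP-D3(BJ)/def2-SVP), the barrier in free energy (harmonic, 1 M) above the complex of the two partners in the gas phase reads 11.2 kcal/mol at B3LYP-D3(BJ)/def2-SVP, 13.2 kcal/mol at B3LYP-D3(BJ)/def2-TZVP, 13.9 kcal/mol at ωB97X-D/6-311+G(d,p), 12.9 kcal/mol at ωB97X-D/def2-SVP and 13.7 kcal/mol at ωB97M-V/def2-TZVP. The blind forecast of 20.5 kcal/mol for the barrier in free energy (harmonic, 1 M) above the complex of the two partners at ωB97M-V/def2-TZVP//B3LYP-D3(BJ)/def2-SVP in the gas phase came out 6.8 kcal/mol too high.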